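For the step `C[S:5]c1ccc(Cl)cc1.C1CC1[C:2](=[O:4])[O:6][OH:3]>>C[S@@:5](c1ccc(Cl)cc1)=[O:3].C1CC1[C:2]([OH:4])=[O:6]`, what barrier and what reaction energy does each level of theory give, and what shift does each level bring against the level at which the geometries were optimised?

Two bonds have to be made, S5-O3 and H3-O4, and two have to be broken, O3-H3 and O3-O6. In `C[S:5]c1ccc(Cl)cc1`, S5 carries a methyl group and a para-chlorophenyl ring. In `C1CC1[C:2](=[O:4])[O:6][OH:3]`, a chain runs from C2 through O6 and O3 to H3, while O4 is double-bonded to C2 and a three-membered ring stands on C2. In `C[S@@:5](c1ccc(Cl)cc1)=[O:3]`, O3 is bonded to S5, and in `C1CC1[C:2]([OH:4])=[O:6]`, the former H3 is bonded to O4. On the way, C2-O4 drops to a single bond and O6-C2 rises to a double bond. As drawn, from left to right, this step is an oxidation of a sulfide or thiophene at sulfur by a peracid.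

The saddle point and the minima on both sides were optimised at B3LYP-D3(BJ)/def2-SVP, and every other level here is a single point on those geometries. Three questions are open. How high is the barrier at the geometry's own level? What does each single point give? How far does each one stand from the geometry's own level?

The level is B3LYP-D3(BJ)/def2-SVP in the gas phase and the energies are given in electronic energy, unless something else is named; a barrier is counted from the separated molecules. The starting figure for the step is a 5.6 kcal/mol barrier in electronic energy above the separated molecules at B3LYP-D3(BJ)/def2-SVP in the gas phase. The first single point gives a 9.4 kcal/mol barrier in electronic energy above the separated molecules at B3LYP/6-31G(d)//B3LYP-D3(BJ)/def2-SVP in the gas phase. A change of basis set brings a 9.6 kcal/mol barrier in electronic energy above the separated molecules at B3LYP/def2-SVP//B3LYP-D3(BJ)/def2-SVP in the gas phase. A change to another functional on that basis set brings a 9.5 kcal/mol barrier in electronic energy above the separated molecules at PBE0-D3(BJ)/def2-SVP//B3LYP-D3(BJ)/def2-SVP in the gas phase. One more functional on that basis set gives a 16.3 kcal/mol barrier in electronic energy above the separated molecules at ωB97X-D/def2-SVP//B3LYP-D3(BJ)/def2-SVP in the gas phase. The last single point has a new functional and a new basis set, and it gives a 20.5 kcal/mol barrier in electronic energy above the separated molecules at M06-2X/def2-TZVP//B3LYP-D3(BJ)/def2-SVP in the gas phase.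

The two sides of the equation can be set against each other in the same order. The geometry's own level has a reaction energy in electronic energy between the separate, relaxed molecules of the two sides at B3LYP-D3(BJ)/def2-SVP in the gas phase that comes to -29.2 kcal/mol. The first single point gives a reaction energy in electronic energy between the separate, relaxed molecules of the two sides at B3LYP/6-31G(d)//B3LYP-D3(BJ)/def2-SVP in the gas phase that comes to -28.9 kcal/mol. The change of basis set brings a reaction energy in electronic energy between the separate, relaxed molecules of the two sides at B3LYP/def2-SVP//B3LYP-D3(BJ)/def2-SVP in the gas phase that comes to -28.1 kcal/mol. Next stands a reaction energy in electronic energy between the separate, relaxed molecules of the two sides at PBE0-D3(BJ)/def2-SVP//B3LYP-D3(BJ)/def2-SVP in the gas phase that comes to -30.0 kcal/mol. After it comes a reaction energy in electronic energy between the separate, relaxed molecules of the two sides at ωB97X-D/def2-SVP//B3LYP-D3(BJ)/def2-SVP in the gas phase that comes to -29.5 kcal/mol. The last single point gives a reaction energy in electronic energy between the separate, relaxed molecules of the two sides at M06-2X/def2-TZVP//B3LYP-D3(BJ)/def2-SVP in the gas phase that comes to -42.0 kcal/mol.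

That leaves the shifts of the barrier, level by level, in the same order again. To begin with, set against B3LYP-D3(BJ)/def2-SVP, B3LYP/6-31G(d)//B3LYP-D3(BJ)/def2-SVP raises the barrier, counted from the separated molecules, by 3.8 kcal/mol, both in electronic energy in the gas phase. With the change of basis set, set against B3LYP-D3(BJ)/def2-SVP, B3LYP/def2-SVP//B3LYP-D3(BJ)/def2-SVP raises the barrier, counted from the separated molecules, by 4.1 kcal/mol, both in electronic energy in the gas phase. For the next level, set against B3LYP-D3(BJ)/def2-SVP, PBE0-D3(BJ)/def2-SVP//B3LYP-D3(BJ)/def2-SVP raises the barrier, counted from the separated molecules, by 3.9 kcal/mol, both in electronic energy in the gas phase. After that, set against B3LYP-D3(BJ)/def2-SVP, ωB97X-D/def2-SVP//B3LYP-D3(BJ)/def2-SVP raises the barrier, counted from the separated molecules, by 10.7 kcal/mol, both in electronic energy in the gas phase. Finally, set against B3LYP-D3(BJ)/def2-SVP, M06-2X/def2-TZVP//B3LYP-D3(BJ)/def2-SVP raises the barrier, counted from the separated molecules, by 14.9 kcal/mol, both in electronic energy in the gas phase. M06-2X/def2-TZVP puts the barriers of this class too high, and here B3LYP-D3(BJ)/def2-SVP happens to be the better guide: in the gas phase it gives this step an electronic barrier of 5.6 kcal/mol above the separated molecules.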